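Start with what is there before anything changes. The reactant `CCC[N:1]1C[CH2:5]1` is a three-membered ring made of one nitrogen and two carbons, and the nitrogen carries a straight propyl chain. N1 is that ring nitrogen, bonded to three carbons and to no hydrogen. C5 is one of the two ring carbons, directly joined to N1, and H5 is one of the hydrogens on it. On the other side stands `CCC[NH+:1]1C[CH-:5]1`: the ring and the chain are drawn as they were, but the former H5 now sits on N1, which bears a formal positive charge, and C5 bears a formal negative charge next to it. Two bonds change. C5-H5 breaks and N1-H5 forms, and the hydrogen passes between two neighbouring ring atoms.

A drawing shows only the two ends. What has to be known next is how much of each bond exists at the top of the path.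

The Wiberg bond orders (IAO basis, at B3LYP-D3(BJ)/def2-SVP) of the bonds that change, each at the reactant end of the path, at the transition state and at the product end: N1-H5 0.01, 0.55, 0.89; C5-H5 0.95, 0.35, 0.01.

Is that point a true saddle, and which of the two stretches carries the motion across it? For the vibration, the transition state has a single imaginary frequency of 1055i cm-1; of the stretching of the two forming and breaking bonds in that mode C5-H5 makes up the largest share, 65%. C5-H5 is the bond from the ring carbon to the travelling hydrogen, the one drawn in the reactant and absent in the product.

The drawn product places opposite formal charges on N1 and C5. Formal charges are bookkeeping, so the question is what the computed charges on these three atoms are at each place.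

Reactant end of the path, transition state, product end: in that order, the named atoms' IAO charges, at B3LYP-D3(BJ)/def2-SVP, in e: C5 -0.17, -0.38, -0.48; H5 0.14, 0.27, 0.27; N1 -0.27, -0.26, -0.11.

Which atom has changed its charge furthest in the negative direction by the saddle point? In the calculation, among the named atoms C5 has become more negative by 0.21 e on the way to the transition state, more than any other. This is the ring carbon that gives up its hydrogen, with N1 on one side and the other ring carbon on the other. And in the positive direction? Here among the named atoms H5 has become more positive by 0.13 e on the way to the transition state, more than any other. That is the hydrogen in transit, held between C5 and N1.

How much of the whole redistribution lies on the reactant side of the summit? By the computed charges, about half of the shift in charge on the named atoms is done by the transition state.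

One question is left: how high is the summit? The calculation gives a barrier of 67.4 kcal/mol in electronic energy above the minimum at the reactant end of the path at ωB97M-V/def2-TZVP//B3LYP-D3(BJ)/def2-SVP in the gas phase.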